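Question: for the reaction `CC(C)[CH:2]=[O:4].C[C:1](O)([OH:3])[CH3:5]>>C[C:1](O)=[O:3].CC(C)[CH:2]([OH:4])[CH3:5]`, how high is the barrier, how long are C1-C5 and O3-H3 at the saddle point, and where does the transition state stand between the two sides?

The forecaster thought first of the methyl group as the hard part of this reaction. The forecaster reasoned that an unactivated methyl carbon would have to bind to two carbons at once, with poor overlap to both. The forecaster argued that nothing would stabilise the carbanion-like character building up on that carbon. The second hydroxyl group on C1 was expected to help somewhat by donating into the developing carbonyl group. A little stabilisation from the contact of the two reactants should be allowed for as well, in the forecaster's view. The forecaster concluded that the barrier would be high all the same.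

For the geometry, the forecaster assumed that a methyl transfer of this kind would show both partial carbon-carbon bonds stretched, and it reasoned that C1-C5 should be stretched accordingly. The forecaster thought that O3 would become more acidic as the methyl group leaves C1, and that O4 would become more basic. The forecaster judged that the proton would usually move after the heavy atoms, but it expected the proton to be shared in a polarised transition state. The hydroxyl bond O3-H3 should therefore be only partly stretched. With the carbon-carbon bond pictured as partly broken and the proton as partly shifted, the forecaster expected a saddle point standing between the two sides.

What the drawn structures say is this. The reactants are the aldehyde `CC(C)[CH:2]=[O:4]` and the geminal diol `C[C:1](O)([OH:3])[CH3:5]`; the products are the acid `C[C:1](O)=[O:3]` and the alcohol `CC(C)[CH:2]([OH:4])[CH3:5]`. C5-C2 forms and H3-O4 forms. C1-C5 breaks and O3-H3 breaks. C1-O3 rises to a double bond, and C2-O4 drops to a single bond. The reacting atoms form a ring of six atoms at the transition state.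

The saddle point and the energies are the RGD1 data set's: electronic energies at B3LYP-D3/TZVP in the gas phase, each side as the set optimised it, each molecule on its own. The set assigned the saddle point to this reaction with a trained classifier and reports no path followed from it at a DFT level. Bond orders (Wiberg, IAO basis) and IAO charges are ours, at B3LYP-D3(BJ)/def2-SVP on the set's geometries.

The optimised saddle point has C1-C5 measuring 2.27 Å at the transition state. On this carbon-carbon distance, the forecast of 2.10 Å for C1-C5 came out 0.17 Å too short. Its partner on the other side of the methyl carbon is C5-C2 measuring 2.33 Å. The proton sits between the two oxygens, with O3-H3 measuring 1.17 Å and H3-O4 measuring 1.20 Å. The forecast of 1.15 Å for O3-H3 came out 0.02 Å too short, which counts as a hit.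

The bond orders tell how far each bond has changed: C1-C5 has made 60% of its change in bond order, and C5-C2 has made 37% of its change in bond order. For the proton, O3-H3 has made 48% of its change in bond order, and H3-O4 has made 47% of its change in bond order. Over all of them, the four forming and breaking bonds have made 48% of their change in bond order on average. As to the place of the saddle point, the blind forecast that the transition state would be central holds: the saddle point is central.

Now the energies. The calculation gives a -11.1 kcal/mol reaction energy. The way back has a 70.7 kcal/mol reverse barrier above the separate products. In the forward direction there is a 59.6 kcal/mol barrier above the separate reactants. For this height, the blind forecast of 60.0 kcal/mol for the barrier came out 0.4 kcal/mol too high, which counts as a hit. A second calculation, at the more reliable ωB97M-V/def2-TZVP//B3LYP-D3(BJ)/def2-SVP and with each molecule at its lowest located minimum, gives this step a forward barrier of 68.2 kcal/mol.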